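`C1CC12[CH:7]=[CH:6][CH:4]=[CH:2]2.O=C[CH:5]=[CH2:3]>>O=C[C@@H:5]1[C@@H:2]2C3(CC3)[C@@H:7]([CH:6]=[CH:4]2)[CH2:3]1`

`C1CC12[CH:7]=[CH:6][CH:4]=[CH:2]2.N#C[CH:5]=[CH2:3]>>N#C[C@@H:5]1[C@@H:2]2C3(CC3)[C@@H:7]([CH:6]=[CH:4]2)[CH2:3]1`

The pair shown is made of two reactions of a single class: from left to right as drawn, a Diels-Alder reaction each time.

The formyl member and the cyano member share one molecule on the left-hand side: a five-membered carbon ring holding the double bonds C7-C6 and C4-C2, whose remaining ring atom, bonded to C7 and C2, is also a corner of a three-membered ring. Beside it stands the partner with the double bond C3-C5, in which C3 is a methylene end. The right-hand side of each reaction holds a single tricyclic molecule. It has two bonds that the left-hand side lacks: C7-C3 forms and C2-C5 forms, closing a six-membered ring of C2, C4, C6, C7, C3 and C5. The atom shared with the three-membered ring now bridges C7 and C2 across that six-membered ring. Each of C7-C6, C4-C2 and C3-C5 drops to a single bond, and C6-C4 rises to a double bond. The one group changed from one member to the other is the group on C5: formyl in the formyl member, cyano in the cyano member. It sits on C5, itself an atom whose bonds change, on both sides of each reaction.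

Lower means more negative or less positive, and a lower member is named only where the two differ by more than 1.0 kcal/mol; the reaction energies compared are electronic ones, for the gas phase; one definition serves both members: right-hand side less left-hand side, taken between the separate, relaxed molecules of the two sides; the same structures, those optimised at B3LYP-D3(BJ)/def2-SVP, are used at both levels.

The formyl member has a reaction energy of -22.1 kcal/mol at M06-2X/def2-TZVP, the cyano member one of -25.4 kcal/mol, so that the cyano member lies 3.3 kcal/mol lower.

At ωB97M-V/def2-TZVP, -25.8 kcal/mol is computed as the reaction energy of the formyl member, -29.0 kcal/mol as that of the cyano member; the two differ by 3.2 kcal/mol, with the cyano member the lower.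

The difference, the cyano member's reaction energy less the formyl member's, is itself a reaction energy: that of a formal exchange, the cyano member's reaction run forwards and the formyl member's run backwards.

As the level changes, the formyl member's reaction energy shifts by -3.7 kcal/mol, the cyano member's by -3.6 kcal/mol; the difference reads -3.3 kcal/mol at M06-2X/def2-TZVP and -3.2 kcal/mol at ωB97M-V/def2-TZVP and so changes by 0.1 kcal/mol.

For 3,579 pairs from 3,823 reactions of the class, a pair's difference changes by a median of 0.2 kcal/mol, against 2.6 kcal/mol for a reaction energy alone, both as sizes; in eight pairs out of ten the change is 0.4 kcal/mol or less; a lower member is named at M06-2X/def2-TZVP in 2,149 pairs; at ωB97M-V/def2-TZVP that member stays lower in 2,058, gives way in none, and the call is too close in 91; that count includes this pair.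

Given a further pair from this class, the difference at M06-2X/def2-TZVP serves as the estimate at ωB97M-V/def2-TZVP, to within 0.4 kcal/mol eight times out of ten; of the 2,149 ranked pairs the ranking survives in 2,058; for a single reaction energy the median shift is 2.6 kcal/mol, two times the difference's 0.2 kcal/mol or more; agreement between the two settings is counted; the accuracy of either level is a separate matter.

This pair's own difference changes by 0.1 kcal/mol between the two settings, within the rule's 0.4 kcal/mol; the cyano member stays the lower member, at M06-2X/def2-TZVP and at ωB97M-V/def2-TZVP.

How often such an estimate holds was counted on some computed cases of the class; for further cases it may hold less often.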